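Which bonds have to be made and broken between the labelled atoms in `CC(C)O[C:5]1=[C:9](Cl)[CH2:6][S:4](=O)(=O)[CH2:2]1>>CC(C)O[C:5]([C:9](Cl)=[CH2:6])=[CH2:2].O=[S:4]=O`?

The step drawn here, read from left to right, is a cheletropic loss of sulfur dioxide from a 3-sulfolene to a diene.

What is the molecule on the left? It is a five-membered ring of four carbons and one sulfur, running C5, C9, C6, S4, C2 and closing at C5. S4 carries two oxygens, each by a double bond, and it is joined by single bonds to the methylene carbons C6 and C2. The ring's one carbon-carbon double bond lies between C5 and C9, on the side of the ring opposite S4.

What sits at these atoms? C5 bears an isopropoxy group through its oxygen, and C9 bears a chlorine. Neither of these two ring carbons has a hydrogen. C2 and C6 carry two hydrogens each. The isopropoxy group, the chlorine, the hydrogens and the two oxygens on S4 all stand unchanged on both sides of the arrow.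

Which bonds are broken? C6-S4 and C2-S4 break, in the same step. These two bonds are all that ties S4 to the ring.

Which bonds are made? No two atoms that are unbonded on the left become bonded on the right, and what is made is double-bond order between neighbours. C6-C9 rises to a double bond. C5-C2 rises to a double bond. C9-C5 drops to a single bond.

What is new on the right? The ring is gone. An open chain of four carbons has a double bond at each end, with the isopropoxy group on C5 and the chlorine on C9, and both C2 and C6 are now terminal methylene groups. S4 keeps its two oxygens as free sulfur dioxide, bonded to no carbon.

Both barriers count from the reactant at its lowest located minimum, at B3LYP-D3(BJ)/def2-SVP, with geometries and harmonic frequencies of that level, as an ideal gas at 298.15 K and 1 atm; in this class one molecule passes through the saddle point. A Gibbs free energy of activation adds to the electronic barrier the changes in zero-point energy, thermal enthalpy and, times minus the temperature, entropy. The barrier goes from 18.2 kcal/mol in electronic energy to 16.4 kcal/mol in free energy: by -1.8 kcal/mol. The entropy term alone comes to -0.2 kcal/mol: a single molecule keeps its translation and nearly all its rotation on the way to the saddle point. 488 reactions of the class are counted: their median correction is -2.6 kcal/mol, and four of five run from -3.3 kcal/mol to -1.8 kcal/mol; here it lies at the upper end of that range. Among these reactions a correction of -2.6 kcal/mol brought the electronic barrier to the one in free energy, within a margin of 0.8 kcal/mol, in at least four cases in five. Here: 18.2 kcal/mol less 2.6 kcal/mol leaves 15.6 kcal/mol, against 16.4 kcal/mol computed: 0.8 kcal/mol apart, inside the margin. With the geometries unchanged, a better level, ωB97M-V/def2-TZVP, gives this step an electronic barrier of 32.4 kcal/mol.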